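`FC(F)(F)[C:1]#[N+:3][S-:9].N#CC[N:2]=[CH2:5]>>N#CC[N:2]1[C:1](C(F)(F)F)=[N:3][S:9][CH2:5]1`

`[CH:1]#[N+:3][S-:9].N#CC[N:2]=[CH2:5]>>N#CC[N:2]1[CH:1]=[N:3][S:9][CH2:5]1`

Taken from left to right as drawn, each of the two reactions is a 1,3-dipolar cycloaddition of a nitrile sulfide to an imine.

The single change between the two structures is the group on C1: the trifluoromethyl member carries a trifluoromethyl group there, and the hydrogen member carries a hydrogen atom. The left-hand side of each reaction holds two separate molecules. One is the nitrile sulfide, a linear chain of C1, N3 and S9 with a triple bond between C1 and N3, a positive formal charge on N3 and a negative formal charge on S9. The other is the imine, in which N2 bears a cyanomethyl group and is doubly bonded to the methylene carbon C5. The right-hand side holds one molecule, built around a five-membered ring. That ring runs from C1 through N3, S9 and C5 to N2, and N2 closes it back onto C1. In both reactions, C1-N2 forms and S9-C5 forms. N2-C5 drops to a single bond, and C1-N3 stands as a double bond on the right-hand side, where the formal charges are gone. The varied group sits directly on C1, an atom whose bonds change: at the carbon end of the nitrile sulfide on the left-hand side, and on the ring carbon between N2 and N3 on the right-hand side.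

Only the medium changes; the reaction energies stay electronic and at B3LYP-D3(BJ)/def2-SVP; one definition serves both members: right-hand side less left-hand side, taken between the separate, relaxed molecules of the two sides; lower means more negative or less positive, and a lower member is named only where the two differ by more than 1.0 kcal/mol; the structures of reactants and products were optimised once, in the gas phase, and both media use them. In the gas phase the reaction energy of the trifluoromethyl member is -51.3 kcal/mol and that of the hydrogen member -46.4 kcal/mol; the difference comes to 4.9 kcal/mol, and the lower value belongs to the trifluoromethyl member. For the reaction energy in a conductor-like polarizable continuum model of toluene the calculation returns -51.1 kcal/mol for the trifluoromethyl member and -45.5 kcal/mol for the hydrogen member: a difference of 5.6 kcal/mol, and the trifluoromethyl member lies lower. On paper, the hydrogen member's reaction forwards and the trifluoromethyl member's backwards add up to an exchange, whose energy is the hydrogen member's reaction energy less the trifluoromethyl member's. Between the gas phase and the conductor-like model of toluene the shifts in reaction energy are +0.2 kcal/mol for the trifluoromethyl member, +0.9 kcal/mol for the hydrogen member; with its sign, the difference is +4.9 kcal/mol before and +5.6 kcal/mol after the change, 0.7 kcal/mol apart. In this class, where 71 pairs of 58 reactions are counted, the median sizes are 1.3 kcal/mol for the shift of a reaction energy and 0.9 kcal/mol for the change of a difference; in eight pairs out of ten the change stays at 1.2 kcal/mol or less; ranking is possible in the gas phase for 54 pairs: in the conductor-like model of toluene the ranking comes out the same in 52, opposite in 1, too close to call in 1; this pair was itself counted for the class. If a pair is a new one of this class, the difference in the gas phase is kept as the estimate in the conductor-like model of toluene, with 1.2 kcal/mol either way covering eight cases out of ten; of the 54 ranked pairs the ranking survives in 52; a difference changes by 0.9 kcal/mol in the median, a reaction energy on its own shifts by 1.3 kcal/mol: more, though not twice as much; what is measured is the change of medium, not the error of the continuum model. This pair's own difference changes by 0.7 kcal/mol between the two settings, within the rule's 1.2 kcal/mol; in the gas phase as in the conductor-like model of toluene, the lower reaction energy belongs to the trifluoromethyl member.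

How often such an estimate holds was counted on some computed cases of the class; for further cases it may hold less often.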